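`[H]/N=[CH:9]/[O:5]C.[H]/N=[CH:4]/N`

C9-C4 and O5-H4 have to form and C4-H4 and C9-O5 have to break, in the reaction drawn as `[H]/N=[CH:9]/[O:5]C.[H]/N=[CH:4]/N>>C[OH:5].[H]/N=[CH:9]/[C:4](N)=N\[H]`. The bonds that change in this step: a carbon-carbon bond forms, a hydrogen-oxygen bond forms, a carbon-hydrogen bond breaks and a carbon-oxygen bond breaks; the members of its class, steps that start from two molecules, drawn from a public data set and recomputed here, share this pattern. Of a structure only the changing bonds, and which of them have an atom in common, decide on membership; 10 non-hydrogen atoms is the largest member's size.

One molecule is methyl formimidate, neutral as drawn. Its C9 bears one hydrogen, a double bond to a nitrogen that carries its own hydrogen, and a single bond to O5, the oxygen of a methoxy group. The other molecule is formamidine, also neutral. Its C4 bears H4, a double bond to a nitrogen with its own hydrogen, and a single bond to an amino group. H4 is the one hydrogen on C4, and O5 is the one oxygen in either molecule. C9-O5 breaks, which takes the methoxy group off C9, and C4-H4 breaks, which frees H4 from carbon. At the saddle point the reacting atoms form a ring of four atoms: C9, O5, H4 and C4. New in the products are two bonds. O5-H4 forms and makes methanol, with O5 now bearing the former H4 and its methyl group. C9-C4 forms and joins the two carbons, so that C9 now bears C4 where it bore O5, and C4 bears C9 where it bore H4.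

Geometries from B3LYP-D3(BJ)/def2-SVP; on them electronic energies in the gas phase, barriers from the separated molecules. +5.2 kcal/mol: by so much this step's barrier moves from B3LYP-D3(BJ)/def2-SVP, 77.8 kcal/mol, to ωB97M-V/def2-TZVP, 83.0 kcal/mol. Its class, 72 steps computed alike, has a median of +6.3 kcal/mol for that change, with eight of ten from +4.5 kcal/mol to +8.4 kcal/mol: this step lies inside that span. For a next step of this class computed alike, add the class's median to its barrier at B3LYP-D3(BJ)/def2-SVP and allow 2.1 kcal/mol either way for the barrier at ωB97M-V/def2-TZVP: of the steps counted, eight of ten or more bear that out. If nothing is added, this step's barrier at B3LYP-D3(BJ)/def2-SVP is 5.2 kcal/mol off the one at ωB97M-V/def2-TZVP; the class's median added gives a sum of 84.1 kcal/mol, 1.1 kcal/mol away: within the allowance. This step is one of the 72 steps counted.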